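Could you take me along this reaction, step by step, from the two separate molecules to the ring?

Here it is as drawn: `Clc1cccc([N:6]=[N+:8]=[N-:7])c1.C[C:2]#[CH:1]>>C[c:2]1[n:7][n:8][n:6](-c2cccc(Cl)c2)[cH:1]1`.

The step drawn here, read from left to right, is a 1,3-dipolar cycloaddition of an azide to an alkyne.

Let us read the left side slowly. The azide nitrogen N6 is bonded to a benzene ring, and that ring also carries a chlorine, meta to N6. From N6 the chain runs on to N8, which bears the formal positive charge, and it ends at N7, which bears the formal negative charge. N7 has N8 as its one neighbour. The partner is a small molecule of three carbons. C1 is the alkyne carbon with a hydrogen on it, C2 is the alkyne carbon with a methyl group on it, and C1-C2 is drawn as a triple bond.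

Now the right side. N6 is bonded to C1 and N7 is bonded to C2, so N6-C1 forms and N7-C2 forms. The chlorinated benzene ring stays on N6, the methyl group stays on C2 and the hydrogen stays on C1. The product has a five-membered ring of three nitrogens and two carbons. N8 stands in that ring between N6 and N7, and C1 and C2 are neighbours.

That much the drawing tells us. It leaves open how high the route climbs and where the transition state lies on it, and we take these up as we walk.

Two conventions come in here. Unless something else is named, barriers are counted from the complex of the two partners and given in electronic energy, in the gas phase, at B3LYP-D3(BJ)/def2-SVP. By bond order is meant the Wiberg bond order in the IAO basis, by charge the IAO charge. The path has a single stage.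

From the reactant end, keep your eye on N6-C1 and N7-C2. The point at 4% of the stretch of the path in which the bonds change has an electronic energy at B3LYP-D3(BJ)/def2-SVP in the gas phase of 13.9 kcal/mol above the complex of the two partners, with 2.45 Å for N6-C1 (bond order 0.08), 2.51 Å for N7-C2 (0.08).

How high is the barrier? The calculation gives a barrier that comes to 19.9 kcal/mol in electronic energy above the complex of the two partners at B3LYP-D3(BJ)/def2-SVP in the gas phase. Beside it stands a barrier that comes to 24.3 kcal/mol in electronic energy above the complex of the two partners at ωB97M-V/def2-TZVP//B3LYP-D3(BJ)/def2-SVP in the gas phase.

Where does the transition state lie on the way? 31% of the stretch of the path in which the bonds change lies before the transition state.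

And how far have the bond changes come there? Judged by how far the bond changes have come at the transition state, 23% on average (under 40% early, over 60% late), the transition state is early; the per cent of the stretch says where it lies on the way, which is another measure.

On the product side of the transition state, N6-C1 and N7-C2 are again the bonds to read. The point at 76% of the stretch of the path in which the bonds change has an electronic energy at B3LYP-D3(BJ)/def2-SVP in the gas phase of 16.8 kcal/mol below the complex of the two partners, with 1.77 Å for N6-C1 (bond order 0.87), 1.56 Å for N7-C2 (1.01). At 76% of that stretch the path is not yet at its end: the energy there lies 48.3 kcal/mol above the minimum at the product end of the path. The step as a whole has a reaction energy of -65.1 kcal/mol in electronic energy between the minima at the two ends of the path at B3LYP-D3(BJ)/def2-SVP in the gas phase.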